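From the structures alone, the first thought would be of a four-membered ring closing from two open molecules.

What exactly is on the page? Partner A is `CC[C:1](C)=[C:5]=O`, which bears C1 and C5, and partner B is `CC(C)[CH:6]=[O:4]`, which bears O4 and C6. In the drawing, C1 carries an ethyl group and a methyl group and is double-bonded to C5, which also bears a doubly bound oxygen. C6 carries an isopropyl group and a hydrogen and is double-bonded to O4. The product is a ring of C1, C5, O4 and C6, so two bonds form: C1-C6 and C5-O4. C1-C5 drops to a single bond, and C6-O4 drops to a single bond.

How long should the two new contacts be at the saddle point? The forecaster reasoned that C5 would be the electrophilic site between its two cumulated double bonds. It reasoned that O4 would be the most nucleophilic atom on offer. The forecaster expected C5-O4 to be well formed at the saddle point for that reason. The forecaster expected C1-C6 to remain long there, since those two substituted carbons would have to meet in a twisted approach.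

How high should the barrier be? The forecaster judged that the ethyl and methyl groups on C1 would slow the attack of the oxygen lone pair somewhat. It argued that these groups would also hinder the meeting of C1 and C6, and that the isopropyl group on C6 would add to this. The forecaster thought that attraction among the alkyl groups should help the compact transition state, and that the high reactivity at C5 should help as well. The forecaster concluded that a figure for the barrier could be drawn from the balance of these effects.

What should the saddle point look like overall? The forecaster concluded that a structure with one bond largely made and the other hardly started would be central.

Now the calculation, and the geometry comes before anything else. The optimised structure has C5-O4 measuring 1.87 Å at the transition state. The forecast of 1.80 Å for C5-O4 was 0.07 Å too short, which counts as a hit.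

The second new contact is C1-C6. The same optimised structure has C1-C6 measuring 2.29 Å. The forecast of 2.30 Å for C1-C6 was 0.01 Å too long, which counts as a hit.

For comparison, the finished ring has C5-O4 measuring 1.36 Å at the product end of the path and C1-C6 measuring 1.56 Å.

How much energy does it cost to reach that geometry? The level is B3LYP-D3(BJ)/def2-TZVP//B3LYP-D3(BJ)/def2-SVP in the gas phase and the energies are given in electronic energy, unless something else is named; a barrier is counted from the separated molecules. The calculation arrives at a barrier in electronic energy above the separated molecules at B3LYP-D3(BJ)/def2-TZVP//B3LYP-D3(BJ)/def2-SVP in the gas phase that comes to 25.1 kcal/mol. The blind forecast of 24.0 kcal/mol for the barrier in electronic energy above the separated molecules at B3LYP-D3(BJ)/def2-TZVP//B3LYP-D3(BJ)/def2-SVP in the gas phase was 1.1 kcal/mol too low, which counts as a hit.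

And what does the whole step release or cost? From the two molecules to the ring, the computed result is a -28.0 kcal/mol reaction energy in electronic energy between the separate, relaxed molecules of the two sides at B3LYP-D3(BJ)/def2-TZVP//B3LYP-D3(BJ)/def2-SVP in the gas phase.

Which pair of frontier orbitals lies closer in energy? The gap from the HOMO of partner B to the LUMO of partner A at B3LYP-D3(BJ)/def2-SVP, 6.1 eV, is larger than the gap from the HOMO of partner A to the LUMO of partner B at B3LYP-D3(BJ)/def2-SVP, 5.2 eV.

Where does charge go on the way up? The charges are IAO charges and the bond orders are of Wiberg's kind, in the IAO basis, at B3LYP-D3(BJ)/def2-SVP. On that scheme, partner A has given up 0.07 e of charge at the transition state, and partner B has taken up 0.07 e of charge at the transition state.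

How far have the bonds come at the saddle point? The two new contacts show C5-O4 with a bond order of 0.37 at the transition state and C1-C6 with a bond order of 0.30. The two drawn double bonds show C1-C5 with a bond order of 1.35 and C6-O4 with a bond order of 1.37. Counted as progress, C5-O4 stands at 34% of its change in bond order, and C1-C6 stands at 31% of its change in bond order. The two forming bonds have made 33% of their change in bond order on average. At the transition state, C5-O4 and C1-C6 are about equally far along. Judged by bond order, the forecast of one bond largely made and the other hardly started overstated the gap between them. The blind forecast that the transition state would be central does not hold: this is an early transition state. B3LYP-D3(BJ)/def2-TZVP puts this step's reaction energy too high: on the same geometries ωB97M-V/def2-TZVP gives -35.7 kcal/mol.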